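At the sight of these structures, the forecaster thought of a ring closure of the Nazarov type. To the forecaster, the protonated ketone was an open pentadienyl cation that should close between its two ends.

What is actually drawn? The reaction is `CC(C)/[CH:2]=[CH:6]/C(=[OH+])[CH:4]=[CH2:5]>>CC(C)[C@H:2]1[CH2:5][CH+:4]C(O)=[CH:6]1`. The methylene carbon C5 and the isopropyl-bearing carbon C2 stand at the two ends of the chain, and the new bond C5-C2 forms between them. The drawn product holds a five-membered ring with a hydroxyl group on it. Its formal positive charge is drawn on C4.

Three things have to be known before anyone can say how this closure runs: how hard it is, how long the new bond is at the top of the climb, and how far the change has come there. The forecaster reasoned that a free cation should close with little resistance, but that the isopropyl group on C2 should add to the barrier by stabilizing the open form. It argued, mistakenly, that the hydroxyl group should stabilize the ring cation through an oxygen lone pair; in the ring that group sits on the middle carbon of an allyl cation, where the lone pair cannot take up the charge. It reasoned that trading a pi bond for a sigma bond should favour the ring as well. It concluded that the transition state should be early, with the two ends of the new bond still apart.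

What can be said to each of these? Any energy needs a stated footing: the level is ωB97M-V/def2-TZVP//B3LYP-D3(BJ)/def2-SVP in the gas phase and the energies are given in free energy (low modes after Grimme, 1 atm), unless something else is named; a barrier is counted from the minimum at the reactant end of the path. Is there one event to consider, or several? The path has a single stage. How high is the climb? The calculation gives an 18.7 kcal/mol barrier in free energy (low modes after Grimme, 1 atm) above the minimum at the reactant end of the path at ωB97M-V/def2-TZVP//B3LYP-D3(BJ)/def2-SVP in the gas phase. The blind forecast of 15.0 kcal/mol for the barrier in free energy (low modes after Grimme, 1 atm) above the minimum at the reactant end of the path at ωB97M-V/def2-TZVP//B3LYP-D3(BJ)/def2-SVP in the gas phase was 3.7 kcal/mol too low. And how do the two ends of the path compare? Here the computed result is a reaction energy in free energy (low modes after Grimme, 1 atm) between the minima at the two ends of the path at ωB97M-V/def2-TZVP//B3LYP-D3(BJ)/def2-SVP in the gas phase that comes to 2.7 kcal/mol.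

Now the new bond, whose final length comes from the finished ring, with C5-C2 measuring 1.54 Å at the product end of the path. How long is it at the top of the climb? The optimised structure has C5-C2 measuring 2.03 Å at the transition state. The forecast of 2.20 Å for C5-C2 was 0.17 Å too long.

A distance by itself leaves open how much bonding is present, so a second measure has to be asked for. By bond order is meant the Wiberg bond order in the IAO basis, by charge the IAO charge, at B3LYP-D3(BJ)/def2-SVP. The new bond carries a bond order of 0.47 for C5-C2 at the transition state. In the drawing, C5-C4, C6-C2 and the carbon-oxygen bond each drop to a single bond, and the bond from C6 to the oxygen-bearing carbon rises to a double bond. The calculation assigns a bond order of 1.44 for C5-C4 and a bond order of 1.32 for C6-C2.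

And what of the two carbons that meet? The open cation has -0.16 e on C5 at the reactant end of the path and 0.03 e on C2. The saddle point of the path has -0.20 e on C5 at the transition state and -0.01 e on C2.

That leaves the last question: how far has the closure come at its top? C5-C2 has made 46% of its change in bond order. The blind forecast that the transition state would be early does not hold: the transition state is central.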